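I look at the drawing before anything else: `CC(=O)O[CH2:4][C:2]1([N+:5](C)(C)[O-:8])CC[CH2:9]1`. The ring has four carbons. One ring carbon, C2, carries no hydrogen. It bears a nitrogen, N5, with a positive formal charge. N5 carries two methyl groups and an oxygen, O8, with a negative formal charge. C2 also bears a side chain, a methylene group whose oxygen is tied to an acetyl group. That methylene carbon is C4, and H4 is the hydrogen I track on it. One of the ring neighbours of C2 is C9, and H9 is the hydrogen I track there.

So O8 has two hydrogens to choose from, on two different neighbours of C2. I write down the fork now.

Path 1 is drawn as `CC(=O)O[CH2:4][C:2]1([N+:5](C)(C)[O-:8])CCC1>>CC(=O)O[CH:4]=[C:2]1CCC1.C[N:5](C)[OH:8]`. I read it bond by bond: H4-O8 forms, H4-C4 breaks, C2-N5 breaks, and C4-C2 rises to a double bond. That double bond stands outside the ring and carries the ester oxygen on one end.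

Path 2 is drawn as `CC(=O)OC[C:2]1([N+:5](C)(C)[O-:8])CC[CH2:9]1>>CC(=O)OC[C:2]1=[CH:9]CC1.C[N:5](C)[OH:8]`. Here H9-O8 forms, H9-C9 breaks, C2-N5 breaks, and C9-C2 rises to a double bond. That double bond stands inside the ring. Both paths release the same second product, `CN(C)O`. The one thing that differs is the carbon giving up its hydrogen.

The forecaster reasoned that the ester oxygen on C4 would share its lone pair with the growing double bond. The forecaster thought that the free chain would rotate into the needed alignment at small cost. A double bond inside the small ring should force two ring carbons toward planarity, with a penalty felt at the transition state. The forecaster assumed that C9 would have no activating heteroatom to help it. The forecaster expected that path 1 would have the lower barrier.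

Unless something else is named, barriers are counted from the reactant at its lowest located minimum and given in electronic energy, in the gas phase, at ωB97M-V/def2-TZVP//B3LYP-D3(BJ)/def2-SVP. Concerning the two barriers, the blind forecast that path 1 would have the lower barrier does not hold: the barrier in electronic energy above the reactant at its lowest located minimum at ωB97M-V/def2-TZVP//B3LYP-D3(BJ)/def2-SVP in the gas phase on path 2, 31.3 kcal/mol, and that on path 1, 31.2 kcal/mol, are about the same.

I fix those two values and go to the saddle points. The charges are IAO charges and the bond orders are of Wiberg's kind, in the IAO basis, at B3LYP-D3(BJ)/def2-SVP.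

Path 1 shows lengths of 1.22 Å for H4-O8 and 1.37 Å for H4-C4 and 2.13 Å for C2-N5 at the transition state of path 1. H4-O8, H4-C4 and C2-N5 are about equally far along at the transition state of path 1.

Path 2 shows lengths of 1.27 Å for H9-O8 and 1.32 Å for H9-C9 and 2.18 Å for C2-N5 at the transition state of path 2. H9-O8 and H9-C9 are about equally far along at the transition state of path 2.

Now I set the two barriers against each other: the barrier in electronic energy above the reactant at its lowest located minimum at ωB97M-V/def2-TZVP//B3LYP-D3(BJ)/def2-SVP in the gas phase of path 1 and that of path 2 lie 0.1 kcal/mol apart, which counts as about the same. Path 1 and path 2 lie too close to name a winner.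

I commit to that and look at what separates the two saddle points. I begin with the bond that both paths break. Side by side, C2-N5 at the transition state of path 1, 2.13 Å, is shorter than that bond at the transition state of path 2, 2.18 Å. As for position along the path, the transition state is central in both paths.

Next I take the carbon that gives up its hydrogen, and the hydrogen itself. Path 1 has -0.13 e on C4 at the transition state of path 1 and 0.25 e on H4. Path 2 has -0.29 e on C9 at the transition state of path 2 and 0.24 e on H9. Turning to the atoms that both paths share, the two paths are about the same in the charge on C2, the charge on N5 and the charge on O8, all at the transition state.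

Now the ends of the paths. Path 1 ends in `CC(=O)OC=C1CCC1`, and path 2 ends in `CC(=O)OCC1=CCC1`. The reaction energy in electronic energy between the separate, relaxed molecules of the two sides at ωB97M-V/def2-TZVP//B3LYP-D3(BJ)/def2-SVP in the gas phase on path 1, 10.0 kcal/mol, is lower than that on path 2, 12.3 kcal/mol.

I go back to the barriers once more. The barrier in electronic energy above the reactant at its lowest located minimum at B3LYP-D3(BJ)/def2-SVP in the gas phase on path 2, 21.4 kcal/mol, is lower than that on path 1, 23.6 kcal/mol.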